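Student's question: how high is the barrier of this step, and which number do we mean when we say "the barrier"?

Let us begin with the drawing: `C/[N+:5]([O-:6])=[N:7]/c1ccccc1.C[C:1]#[C:4]C>>C[N:5]1[O:6][C:4](C)=[C:1](C)[N:7]1c1ccccc1`. On the left, N5 carries a methyl group and O6, with a formal plus charge on N5 and a formal minus charge on O6. N5 is double-bonded to N7, and N7 carries a phenyl group. In the second molecule, C1 and C4 share a triple bond and each carries one methyl group. In the product, N7-C1 and O6-C4 are new bonds, N7-N5 drops to a single bond and C1-C4 drops to a double bond. N5, O6, C4, C1 and N7 now make a ring of five atoms.

The step drawn here, read from left to right, is a 1,3-dipolar cycloaddition of an azoxy compound to an alkyne.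

From these structures alone, what might one anticipate? The forecaster reasoned that N5 would hold the negative charge on O6 strongly. It thought N7-N5 would be part of a stable delocalized unit. It argued that the phenyl group would have to be pulled out of conjugation as N7 pyramidalized. It judged that an alkyne bearing only methyl groups would offer no electronic match. It concluded that these points would push the barrier up.

The forecaster reasoned that trading two pi bonds for a new carbon-nitrogen and a new carbon-oxygen bond should release energy. It expected a weak nitrogen-oxygen single bond beside a nitrogen-nitrogen single bond to erode that gain. It thought the lost delocalization would erode the gain further. It concluded that the reaction would release energy, though less than the bond trade alone would suggest.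

Now for the number itself. Unless something else is named, an energy here is an electronic energy at ωB97M-V/def2-TZVP on geometries from B3LYP-D3(BJ)/def2-SVP in the gas phase, and a barrier is counted from the separated molecules. For this saddle point, the calculation gives a barrier in electronic energy above the separated molecules at ωB97M-V/def2-TZVP//B3LYP-D3(BJ)/def2-SVP in the gas phase that comes to 26.5 kcal/mol. The blind forecast of 35.0 kcal/mol for the barrier in electronic energy above the separated molecules at ωB97M-V/def2-TZVP//B3LYP-D3(BJ)/def2-SVP in the gas phase lies 8.5 kcal/mol over the calculated value.

The same geometries can also be taken through other levels of theory. On the geometries optimised at B3LYP-D3(BJ)/def2-SVP, the saddle point's and those of the minima on both sides, the barrier in electronic energy above the separated molecules in the gas phase comes to 21.8 kcal/mol at B3LYP-D3(BJ)/def2-SVP, 23.6 kcal/mol at M06-2X/6-31G(d), 25.5 kcal/mol at ωB97X-D/def2-SVP, 29.9 kcal/mol at ωB97X-D/def2-TZVP and 26.5 kcal/mol at ωB97M-V/def2-TZVP. Each can then be compared with the level that produced the geometries. For the first comparison, set against B3LYP-D3(BJ)/def2-SVP, M06-2X/6-31G(d)//B3LYP-D3(BJ)/def2-SVP raises the barrier, counted from the separated molecules, by 1.7 kcal/mol, both in electronic energy in the gas phase. Next, set against B3LYP-D3(BJ)/def2-SVP, ωB97X-D/def2-SVP//B3LYP-D3(BJ)/def2-SVP raises the barrier, counted from the separated molecules, by 3.7 kcal/mol, both in electronic energy in the gas phase. And lastly, set against B3LYP-D3(BJ)/def2-SVP, ωB97X-D/def2-TZVP//B3LYP-D3(BJ)/def2-SVP raises the barrier, counted from the separated molecules, by 8.1 kcal/mol, both in electronic energy in the gas phase.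

Finally, where does the step lead? The path ends with a -23.3 kcal/mol reaction energy in electronic energy between the minima at the two ends of the path at B3LYP-D3(BJ)/def2-SVP in the gas phase. It also carries a -29.2 kcal/mol reaction energy in electronic energy between the minima at the two ends of the path at ωB97M-V/def2-TZVP//B3LYP-D3(BJ)/def2-SVP in the gas phase. The step has a -35.0 kcal/mol reaction energy in electronic energy between the separate, relaxed molecules of the two sides at ωB97M-V/def2-TZVP//B3LYP-D3(BJ)/def2-SVP in the gas phase. The blind forecast of -15.0 kcal/mol for the reaction energy in electronic energy between the separate, relaxed molecules of the two sides at ωB97M-V/def2-TZVP//B3LYP-D3(BJ)/def2-SVP in the gas phase lies 20.0 kcal/mol over the calculated value.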